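The forecaster could see the two structures and the list of bonds that change, and it could see no number from the calculation. The step as drawn is `O=[N+]([O-])c1ccc(Sc2[nH]c3ccccc3c2[S@@:3]([CH2:4][CH:1]=[CH2:5])=[O:6])cc1>>[CH:1]([CH2:5][O:6][S:3]c1c(Sc2ccc([N+](=O)[O-])cc2)[nH]c2c1cccc2)=[CH2:4]`. In the reactant S3 bears O6, a ring carbon and C4 of the allyl chain, and C1 is joined to C5 by a double bond. In the product S3 is bonded to O6 by a single rather than a double bond, O6 is bonded to C5, and the allyl double bond lies between C1 and C4. C5-O6 forms and C4-S3 breaks. In kind, the step is a [2,3]-sigmatropic shift of an allyl sulfoxide.

The forecaster reasoned that the sulfur-oxygen bond would be strongly polarized. It expected the bond from sulfur to the allylic carbon to be weak. The forecaster concluded that the step should need only a small net reorganization of bonds. It expected the ring system to stabilise both reactant and product, and it judged that these effects should roughly cancel. The forecaster expected the barrier to stay close to that of a simpler aryl compound. For the geometry, it expected the reactant to be the more stable of the two, and it reasoned that the transition state should lie toward the product side. The forecaster expected C4-S3 to be well stretched at that point, since sulfur bonds should be long and loose there. It expected C5-O6 to be clearly longer there than in the product.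

Now the calculation comes in. Geometries and energies were taken from a neural network potential named OrbMol v2. The measure is gas-phase electronic energy, from the path's first minimum, unless noted.

The first question is how high the step stands. The reactant faces a 25.0 kcal/mol barrier. The blind forecast of 22.0 kcal/mol for the barrier lies 3.0 kcal/mol under the calculated value. The path was traced from a single initial conformer.

Next comes the question of how far each bond has changed at the transition state. Wiberg bond orders come from GFN2-xTB. The bonds that form and break show a bond order of 0.35 for C5-O6 at the saddle and a bond order of 0.36 for C4-S3. Sulfur and oxygen carry a bond order of 1.59 for S3-O6. The allyl chain has a bond order of 1.50 for C1-C4 and a bond order of 1.44 for C5-C1.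

The lengths complete the picture. The bond that breaks appears as C4-S3 measuring 1.83 Å at the path's start and C4-S3 measuring 2.41 Å at the saddle. The forecast of 2.35 Å for C4-S3 is 0.06 Å shorter than the calculated value. The bond that forms appears as C5-O6 measuring 1.99 Å at the transition state and C5-O6 measuring 1.43 Å in the path's last minimum. The blind forecast of 2.05 Å for C5-O6 at the saddle point is 0.06 Å longer than the calculated value. The potential imitates ωB97M-V with def2-TZVPD. A shift fitted to DFT on steps of this kind lowered the energy of the saddle point by three tenths of a kcal/mol.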